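Let us start at the reactant end of the path, with the two partners on the board and every bond still as drawn. On the left we have `C[N-:6][N+:2]#[C:7]C(F)(F)F`, a chain of N6, N2 and C7. The methyl group stands on N6, which is drawn with a minus sign. N2 is drawn with a plus sign and is joined to C7 by a triple bond, and C7 bears the trifluoromethyl group. On the right we have `CC(=O)O[C:1]1=[CH:5]CCC1`. Here a ring of five carbons holds one double bond, C1-C5. C1 bears the oxygen of the acetate group, C5 bears one hydrogen, and the other three ring atoms are methylene groups.

Now we write down the drawn product, `CC(=O)O[C@@:1]12CCC[C@@H:5]1[C:7](C(F)(F)F)=[N:2][N:6]2C`, and compare the atoms. Two bonds form: C7-C5 and N6-C1. C5-C1 drops to a single bond. C7-N2, a triple bond in the left-hand structure, stands as a double bond in the product. C1 carries both the oxygen of the acetate group and N6, and C5 keeps its hydrogen. The new five-membered ring holds C1, C5, C7, N2 and N6, and it shares the edge C1-C5 with the ring of five carbons.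

The step drawn here, read from left to right, is a 1,3-dipolar cycloaddition of a nitrile imine to an alkene.

Several things are open for us. Where on the path does the transition state lie? How high does it stand above the complex of the partners? In how many stages does the path run? How do the two new bonds run along the stretch in which the bonds change? And how far does a point past the saddle still stand from the product end?

To follow the path, we need two conventions on the board. The level is B3LYP-D3(BJ)/def2-SVP in the gas phase and the energies are given in electronic energy, unless something else is named; a barrier is counted from the complex of the two partners. The bond orders are of Wiberg's kind, in the IAO basis.

The atoms to keep our eyes on are the two pairs that are bonded in the product, C7 with C5 and N6 with C1. We take a point at the near end of the stretch and write down both distances with their bond orders. 2% into the stretch of the path in which the bonds change, the electronic energy at B3LYP-D3(BJ)/def2-SVP in the gas phase stands at 6.8 kcal/mol above the complex of the two partners; C7-C5 is 2.64 Å long (bond order 0.06), N6-C1 is 2.73 Å long (0.05).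

Next we look for the saddle point on that same stretch. The transition state lies at 26% of the stretch of the path in which the bonds change. Judged by how far the bond changes have come, the transition state is early. Its height is the next entry on the board. The saddle point carries a barrier in electronic energy above the complex of the two partners at B3LYP-D3(BJ)/def2-SVP in the gas phase that comes to 9.5 kcal/mol. Next to it we write a barrier in electronic energy above the complex of the two partners at ωB97M-V/def2-TZVP//B3LYP-D3(BJ)/def2-SVP in the gas phase that comes to 12.7 kcal/mol.

And the profile as a whole, how many stages does it have? The path runs in one stage.

Now we take the two new bonds, each on its own. C7-C5 reaches half of its change at 42% of the stretch of the path in which the bonds change. N6-C1 reaches half of its change at 56% of that stretch.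

We go on along the stretch to a point past the saddle, and we look once more at the atoms of the new ring, writing the same two distances and bond orders under the ones already on the board. 75% into the stretch of the path in which the bonds change, the electronic energy at B3LYP-D3(BJ)/def2-SVP in the gas phase stands at 26.2 kcal/mol below the complex of the two partners; C7-C5 is 1.65 Å long (bond order 0.92), N6-C1 is 1.97 Å long (0.66). The point at 75% of that stretch is not the path's end: its energy stands 40.1 kcal/mol above the minimum at the product end of the path. In the calculation, the step as a whole has a reaction energy of -66.3 kcal/mol in electronic energy between the minima at the two ends of the path at B3LYP-D3(BJ)/def2-SVP in the gas phase.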